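The bonds that have to be made and broken in this step are read off the reaction as drawn, `[cH:8]1[cH:11][n:9][n:6][cH:7][n:10]1.O=C/[CH:1]=[CH:3]/C(F)(F)F>>O=C[C@H:1]1[C@@H:11]2[CH:8]=[N:10][C@@H:7]([N:6]=[N:9]2)[C@@H:3]1C(F)(F)F`. As drawn, from left to right, this step is a Diels-Alder reaction of an azine with an alkene. The left side holds two molecules. One is a triazine, a six-membered ring that runs C8, C11, N9, N6, C7, N10 and back to C8, with one hydrogen on each of its three carbons. The other is an open-chain aldehyde whose double bond joins C1 and C3. C1 bears the formyl group and one hydrogen, C3 bears the trifluoromethyl group and one hydrogen, and these two groups stand trans across C1-C3. The right side holds one molecule, a bicyclic adduct. Two bonds form, C11-C1 and C7-C3, and none of the drawn bonds is gone. C11 and C7 are the bridgeheads, each with one hydrogen, and three two-atom bridges link them: C1-C3, C8-N10 and N9-N6. C1-C3 drops to a single bond. In the triazine ring, N9-N6 rises to a double bond and C8-N10 rises to a double bond, while C11-N9 drops to a single bond, N6-C7 drops to a single bond, C8-C11 drops to a single bond and C7-N10 drops to a single bond. All four reacting carbons are drawn with a defined configuration. By reaction energy is meant the difference between the separate, relaxed molecules of the two sides; electronic energies in the gas phase are used throughout; the geometries come from B3LYP-D3(BJ)/def2-SVP and stay the same at both levels. For this step the calculation gives a reaction energy of -14.9 kcal/mol at M06-2X/def2-TZVP and of -17.8 kcal/mol at ωB97M-V/def2-TZVP, a shift of -2.9 kcal/mol. In this class, with 586 steps counted, the median shift is -3.1 kcal/mol, with eight of ten between -3.7 kcal/mol and -2.6 kcal/mol; this step is among those counted and lies inside that span. For a further step in this class, take 3.1 kcal/mol off its reaction energy at M06-2X/def2-TZVP to estimate the one at ωB97M-V/def2-TZVP; the margin is 0.6 kcal/mol (how far the span above reaches from its median); what the margin covers is the shift's spread among the counted steps, not the error of either level. For this step the rule yields -14.9 kcal/mol less 3.1 kcal/mol, that is -18.0 kcal/mol, against -17.8 kcal/mol at ωB97M-V/def2-TZVP, 0.2 kcal/mol away, inside the margin.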